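`[CoH:3]<-1(<-[P:1](C)(c2ccccc2)C)(<-[C-]#[O+])(<-[C-]#[O+])<-[CH:4](=[CH2:2]1)CSc1ncnc2c(n[nH]c21)[C@H]1[C@@H]([C@@H]([C@H](O1)CO)O)O`

The organic partner is an allyl thioether built on a carbon-linked nucleoside, and its alkene C2-C4 is held side-on by Co3. The thioether sulfur joins the allyl chain to the pyrimidine ring of a fused base, and the pyrazole ring of that base carries a furanose sugar with a hydroxymethyl group and two hydroxyl groups. The step reads as follows: `[CoH:3]<-1(<-[P:1](C)(c2ccccc2)C)(<-[C-]#[O+])(<-[C-]#[O+])<-[CH:4](=[CH2:2]1)CSc1ncnc2c(n[nH]c21)[C@H]1[C@@H]([C@@H]([C@H](O1)CO)O)O>>[Co:3](<-[P:1](C)(c1ccccc1)C)([CH2:2][CH2:4]CSc1c2[nH]nc(c2ncn1)[C@@H]1O[C@H](CO)[C@H]([C@H]1O)O)(<-[C-]#[O+])<-[C-]#[O+]`. What happens here is a hydride shift from cobalt to the inner carbon of a bound alkene. At the start Co3 carries dimethylphenylphosphine and two carbon monoxide ligands, together with the hydride H3 and the alkene. The alkene starts lined up with the bond from Co3 to H3. The source of both energies and geometries is a neural network potential, OrbMol v2; OrbMol v2 was fitted to ωB97M-V/def2-TZVPD, and a small network taught at this level on like steps corrected geometries and energies alike. On Co3, P1 starts beside H3, and at the end it still stands beside H3. C4-H3 forms, and Co3-H3 and Co3-C4 pass into an agostic contact.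

The forecaster saw the structures, the type of step, the method and a remark on the start, but no number. The forecaster read the metal as saturated, with the alkene already well prepared, and it judged that little reorganisation was needed. It reasoned that hydrogen migrated readily, its spherical orbital bonding to metal and carbon at once, and it expected a small barrier. It judged that the carbonyls, by withdrawing electron density and weakening back-donation, loosened the alkene and helped the transfer. It reasoned that the phosphine enriched the hydride and added moderate crowding, mostly away from the forming bond. The forecaster treated the substituent on C4 as a mild hindrance and the nucleoside as a spectator. It expected an unsaturated alkyl product, probably stabilised by an agostic contact or by nearby sulfur, and reasoned that the new carbon-hydrogen and metal-carbon bonds offset the lost hydride and alkene hold, leaving the step mildly downhill. From that it placed the saddle point early to central, with the metal-hydrogen bond only modestly stretched and the forming bond still long.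

All three points were calculated as singlets. Counting starts at the first minimum, in gas-phase electronic energy. The calculation gave a climb of 2.6 kcal/mol to the saddle point. The path started from one starting conformer. The guess of 7.0 kcal/mol for the barrier lay 4.4 kcal/mol too high. The end lies 6.1 kcal/mol below the start. The final form has a return barrier of 8.7 kcal/mol. The guess of -4.0 kcal/mol for end minus start was 2.1 kcal/mol too high. In one direction, forward or back, the barrier lies near the method's error. Electronic energies contain no zero-point energy, and a hydrogen moves in this step.

The lengths around the moving hydrogen come next. C4-H3 is 1.62 Å at the top of the barrier and 1.17 Å in the final form. The guess of 1.62 Å for C4-H3 at the transition state met the computed value. Co3-H3 goes from 1.48 Å in the starting form to 1.50 Å at the top of the barrier and to 1.76 Å in the final form. For Co3-H3 at the transition state the forecast came to 1.54 Å, 0.04 Å too long. In the starting form Co3-C4 is 2.22 Å, at the top of the barrier 2.13 Å, in the final form 2.23 Å. The drawn end links Co3 to the chain through C2, and the thioether sulfur stays on the allyl chain and the pyrimidine ring. It is not drawn, but at the end H3 and C4 are still held by Co3, an agostic contact. The former alkene carbons and the metal complete the picture. Co3-C2 passes from 2.06 Å at the top of the barrier to 1.95 Å in the final form, and C4-C2 moves from 1.36 Å through 1.40 Å at the top of the barrier to 1.50 Å. The angle C2-Co3-H3 measures 88° at the top of the barrier, and the angle Co3-H3-C4 measures 86° at the top of the barrier. The phosphine stays on the metal throughout the step. Co3-P1 passes from 2.19 Å in the starting form to 2.22 Å at the top of the barrier and to 2.25 Å in the final form. Forms with the ligands rearranged were not computed, and no other reactive group of the molecule was tested. Which carbon ends on cobalt was set by the drawing and not found by the calculation.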